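Look at the groups on and next to the reacting atoms in this pair: `COC(=O)C[N+:1](=[CH2:9])[O-:3].CO[C:4]#[CH:6]>>COC(=O)C[N:1]1[CH2:9][CH:6]=[C:4](OC)[O:3]1`. The step drawn here, read from left to right, is a 1,3-dipolar cycloaddition of a nitrone to an alkyne.

Which atoms carry what? In the nitrone, N1 bears a formal positive charge and three substituents: O3, which carries the formal negative charge; C9, a methylene end joined to N1 by a double bond; and a second methylene group that links N1 to a methyl ester. That ester group sits one carbon away from N1, and it is on neither of the atoms that gain a new bond. In the alkyne, C4 and C6 are joined by a triple bond. C4 carries a methoxy group through its oxygen, and C6 carries one hydrogen. So one end of the alkyne bears oxygen and the other bears hydrogen.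

Which end meets which? As drawn, C9 of the nitrone pairs with C6 of the alkyne, and O3 pairs with C4, the carbon with the methoxy group. Two bonds form: C9-C6 and O3-C4. What happens to the bonds already there? C9-N1 drops to a single bond, and C6-C4, triple in the alkyne, is a double bond in the product. The product holds a new five-membered ring of N1, C9, C6, C4 and O3, with no formal charges left; C4 now bears both the methoxy group and O3, C6 keeps its hydrogen, and the ester-bearing methylene stays on N1.

On geometries from B3LYP-D3(BJ)/def2-SVP throughout: electronic energies in the gas phase, with barriers from the separated molecules. This step's barrier reads 2.5 kcal/mol at B3LYP-D3(BJ)/def2-SVP and 8.7 kcal/mol at ωB97M-V/def2-TZVP, a move by +6.2 kcal/mol. Over 194 steps of the class, computed alike, that change has a median of +4.8 kcal/mol; its middle eight tenths run from +3.5 kcal/mol to +5.6 kcal/mol: this step lies over the upper end of that span. Add the class's median to a barrier at B3LYP-D3(BJ)/def2-SVP: in eight of ten or more of these steps the sum lay within 1.3 kcal/mol of the barrier at ωB97M-V/def2-TZVP; on a next step of the class allow for as much. Tried on this step: 7.3 kcal/mol expected, 8.7 kcal/mol found at ωB97M-V/def2-TZVP: off by 1.4 kcal/mol, outside the allowance.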